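How far can the median barrier of a class stand in for the barrier of one reaction that belongs to it?

The case comes before the class. The two reactants are `C[C-:4]=[NH2+:1]` and `C=NNC[CH3:3]`, and the product is `C=NNC[CH2:3][CH:4](C)[NH2:1]`. In the charged reactant, C4 carries a formal negative charge and is drawn with a double bond to N1, which carries the positive one. In the other reactant, C3 is the terminal carbon of an ethyl group on nitrogen, and H3 is one of its hydrogens. Which bonds must change? C3-H3 breaks. C4-H3 forms, and C4-C3 forms as well, so C4 ends up between C3 and H3. C4-N1 drops to a single bond. At the transition state C3, C4 and H3 form a ring of three atoms, and N1 lies outside it.

What makes a class out of reactions like this one, and over how many are its numbers counted? What makes these reactions one class: C4-H3 and C4-C3 form, C3-H3 breaks, and C4-N1 changes its bond order; two reactant molecules; the RGD1 data set, computed anew at B3LYP-D3(BJ)/def2-SVP. Nothing else is shared by rule. The numbers of the class are counted over 36 of the reactions of this class from the RGD1 data set that we have computed anew, each with a path of our own that joins its two ends.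

How close does such a card come when it is tried on its own entries? Here energies enter for the first time, and barriers are counted from the complex of the two partners; unless something else is named they are given in electronic energy, in the gas phase, at ωB97M-V/def2-TZVP//B3LYP-D3(BJ)/def2-SVP. The test yields a mean absolute error of 5.3 kcal/mol for the card's own estimate of the barrier in electronic energy (the median of the other members), each member left out in turn.

Where does the class lie on the energy scale? The anchor is a median barrier of the class of 29.7 kcal/mol in electronic energy above the complex of the two partners. Toward the bottom of the spread stands a 10th-percentile barrier of the class of 23.3 kcal/mol.

What does the card say for the present reaction, and how does that compare with the calculation? In the outcome, the class card's estimate of 29.7 kcal/mol for the barrier in electronic energy above the complex of the two partners at ωB97M-V/def2-TZVP//B3LYP-D3(BJ)/def2-SVP in the gas phase, made without this reaction, came out 11.4 kcal/mol too low.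

What are this reaction's own energies? The calculation finds a 41.1 kcal/mol barrier in electronic energy above the complex of the two partners at ωB97M-V/def2-TZVP//B3LYP-D3(BJ)/def2-SVP in the gas phase. Across the whole path it has a reaction energy of -38.9 kcal/mol in electronic energy between the minima at the two ends of the path at ωB97M-V/def2-TZVP//B3LYP-D3(BJ)/def2-SVP in the gas phase.

Where on the path does the saddle point stand, and how do the bonds compare there? For such statements, the bond orders are of Wiberg's kind, in the IAO basis, at B3LYP-D3(BJ)/def2-SVP. By that measure, the saddle point is late. Of the two new bonds, at the transition state, C4-C3 is less advanced than C4-H3. Against the breaking bond, at the transition state, C4-C3 is less advanced than C3-H3.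

What lengths does the class show for the two forming bonds? Its transition states have a median C4-H3 length of 1.22 Å at the transition states of the class and a median C4-C3 length of 2.30 Å. The edges of the spread are a 10th-percentile C4-H3 length of 1.18 Å and a 90th-percentile C4-C3 length of 2.43 Å.

How do the length estimates do for this reaction? The optimised saddle point has lengths of 1.19 Å for C4-H3 and 2.41 Å for C4-C3 and 1.56 Å for C3-H3 at the transition state. For the bond to hydrogen on C4, the class card's estimate of 1.22 Å for C4-H3 at the transition state, made without this reaction, came out 0.03 Å too long. For the carbon-carbon bond, the class card's estimate of 2.29 Å for C4-C3 at the transition state, made without this reaction, came out 0.12 Å too short. For the bond that breaks, the class card's estimate of 1.45 Å for C3-H3 at the transition state, made without this reaction, came out 0.11 Å too short.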